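`C/[CH:2]=[C:4](/O)[C@:1](C)(N)[CH:9]=O`

C9-C2 forms and C1-C9 breaks: these are the bonds that have to be made and broken when `C/[CH:2]=[C:4](/O)[C@:1](C)(N)[CH:9]=O` turns into `C[C@@H:2]([CH:9]=O)/[C:4](O)=[C:1](/C)N`. The formyl carbon C9 leaves the carbon C1, which bears a methyl and an amino group, and arrives at C2, the methyl-bearing end of the enol double bond.

What happens to the carbons in between? In the drawn structures C4-C2 drops to a single bond, while C1-C4 rises to a double bond. C4 keeps its hydroxyl group throughout, so an enol stands on either side of the step, now with the amino group on its double bond.

Which atoms take part at the saddle point? C9, C1, C4 and C2 are the reacting atoms, and at the transition state they form a ring of four atoms.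

How high is the climb to that ring, and how does the answer depend on the level that is asked? A convention comes before any energy: the level is B3LYP-D3(BJ)/def2-SVP in the gas phase and the energies are given in electronic energy, unless something else is named; a barrier is counted from the minimum at the reactant end of the path. The saddle point and the minima on both sides were optimised at this level; every other level is a single point on those structures.

What do the four levels say of the barrier? In the calculation, keeping the structures of the saddle point and of the minima on both sides as B3LYP-D3(BJ)/def2-SVP gave them, the barrier in electronic energy above the minimum at the reactant end of the path in the gas phase is 43.0 kcal/mol at B3LYP-D3(BJ)/def2-SVP, 42.6 kcal/mol at B3LYP/def2-SVP, 44.3 kcal/mol at M06-2X/def2-TZVP and 45.1 kcal/mol at ωB97M-V/def2-TZVP.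

What do the same levels say of the two ends of the path? The geometry's own level yields a -8.6 kcal/mol reaction energy in electronic energy between the minima at the two ends of the path at B3LYP-D3(BJ)/def2-SVP in the gas phase. Next stands a -9.0 kcal/mol reaction energy in electronic energy between the minima at the two ends of the path at B3LYP/def2-SVP//B3LYP-D3(BJ)/def2-SVP in the gas phase. Then comes a -6.4 kcal/mol reaction energy in electronic energy between the minima at the two ends of the path at M06-2X/def2-TZVP//B3LYP-D3(BJ)/def2-SVP in the gas phase. The fourth value is a -6.1 kcal/mol reaction energy in electronic energy between the minima at the two ends of the path at ωB97M-V/def2-TZVP//B3LYP-D3(BJ)/def2-SVP in the gas phase.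

How does each barrier stand against that of the geometry's own level? In electronic energy in the gas phase, the change from B3LYP-D3(BJ)/def2-SVP to B3LYP/def2-SVP//B3LYP-D3(BJ)/def2-SVP moves the barrier, counted from the minimum at the reactant end of the path, by 0.4 kcal/mol, which counts as about the same. In electronic energy in the gas phase, the change from B3LYP-D3(BJ)/def2-SVP to M06-2X/def2-TZVP//B3LYP-D3(BJ)/def2-SVP raises the barrier, counted from the minimum at the reactant end of the path, by 1.3 kcal/mol. In electronic energy in the gas phase, the change from B3LYP-D3(BJ)/def2-SVP to ωB97M-V/def2-TZVP//B3LYP-D3(BJ)/def2-SVP raises the barrier, counted from the minimum at the reactant end of the path, by 2.1 kcal/mol.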